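`[H]/N=[C:1]([C:8](C)=O)/[CH:6]=[N:2]/O`

The bonds of this step change inside a ring of four atoms at the saddle point, C8, C1, C6 and N2, and the reaction as drawn is `[H]/N=[C:1]([C:8](C)=O)/[CH:6]=[N:2]/O>>C[C:8](=O)[N:2](O)[CH:6]=[C:1]=N`. In the reactant, C1 carries three partners: a doubly bonded nitrogen with its hydrogen, the acetyl carbon C8, and C6. C6 bears one hydrogen and is doubly bonded to N2, and N2 bears the hydroxyl group. C1 and N2 are both joined to C6, so the acetyl group moves between two atoms on either side of C6. The C8-N2 bond forms and the C8-C1 bond breaks. C1-C6 rises to a double bond, and C6-N2 drops to a single bond. No hydrogen changes its atom. The product therefore has N2 holding the acetyl group, the hydroxyl group and C6, while C1 is doubly bonded to both C6 and its nitrogen.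

The saddle point and the minima on both sides were optimised at B3LYP-D3(BJ)/def2-SVP; each further level is a single-point energy on those geometries. How high is this saddle point at each level, and how far does the number differ from one level to another? What follows is electronic energy at B3LYP-D3(BJ)/def2-SVP in the gas phase wherever nothing else is named, with each barrier counted from the minimum at the reactant end of the path.

Three further levels stand beside the geometry's own. The one on the same basis set comes at the head, then the two that share a second basis set, one functional after the other. For the level on the same basis set, going from B3LYP-D3(BJ)/def2-SVP to B3LYP/def2-SVP//B3LYP-D3(BJ)/def2-SVP, in electronic energy in the gas phase, moves the barrier, counted from the minimum at the reactant end of the path, by 0.5 kcal/mol, which counts as about the same. Turning to the pair on the second basis set, going from B3LYP-D3(BJ)/def2-SVP to M06-2X/def2-TZVP//B3LYP-D3(BJ)/def2-SVP, in electronic energy in the gas phase, raises the barrier, counted from the minimum at the reactant end of the path, by 4.3 kcal/mol. With the other member of that pair, going from B3LYP-D3(BJ)/def2-SVP to ωB97M-V/def2-TZVP//B3LYP-D3(BJ)/def2-SVP, in electronic energy in the gas phase, raises the barrier, counted from the minimum at the reactant end of the path, by 4.1 kcal/mol.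

The barriers themselves now stand in the same order of levels, with the geometry's own level at the head. In the calculation, the barrier in electronic energy above the minimum at the reactant end of the path in the gas phase, always with the saddle point and the minima on both sides as optimised at B3LYP-D3(BJ)/def2-SVP, comes to 67.5 kcal/mol at B3LYP-D3(BJ)/def2-SVP, 68.0 kcal/mol at B3LYP/def2-SVP, 71.8 kcal/mol at M06-2X/def2-TZVP and 71.6 kcal/mol at ωB97M-V/def2-TZVP.

What separates the two minima at the ends of the path? The series opens with a reaction energy of 13.1 kcal/mol in electronic energy between the minima at the two ends of the path at B3LYP-D3(BJ)/def2-SVP in the gas phase. Beside it stands a reaction energy of 12.7 kcal/mol in electronic energy between the minima at the two ends of the path at B3LYP/def2-SVP//B3LYP-D3(BJ)/def2-SVP in the gas phase. The pair on the second basis set brings a reaction energy of 11.7 kcal/mol in electronic energy between the minima at the two ends of the path at M06-2X/def2-TZVP//B3LYP-D3(BJ)/def2-SVP in the gas phase. Then comes a reaction energy of 14.0 kcal/mol in electronic energy between the minima at the two ends of the path at ωB97M-V/def2-TZVP//B3LYP-D3(BJ)/def2-SVP in the gas phase.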